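How far along its path does the saddle point of this step lie, and where does that stand among steps of its kind?

Begin with the ring of reacting atoms at the saddle point, and read its five atoms off the reaction as drawn: `C=C/[CH:6]=[N+:2](\C)[CH2-:9].CO[CH:4]=[CH2:3]>>C=C[C@H:6]1[N:2](C)[CH2:9][C@H:4](OC)[CH2:3]1`. Going round, they are C6, N2, C9, C4 and C3, and the saddle point in question is the exo one. Three of these atoms come from the first molecule, `C=C/[CH:6]=[N+:2](/[CH2-:9])C`, where the chain runs C6, N2, C9. N2 carries a positive formal charge, C9 carries a negative one, and C6 is drawn with a double bond to N2. The other two come from the second molecule, `[CH2:3]=[CH:4]OC`, which is methyl vinyl ether, where a double bond joins C3 and C4.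

As drawn, from left to right, this step is a 1,3-dipolar cycloaddition of an azomethine ylide to an alkene.

Now take the bonds one at a time. Two bonds form, C6-C3 and C9-C4. C6-N2 drops to a single bond, and C3-C4 drops to a single bond. N2-C9 is drawn as a single bond on both sides of the arrow. The product is `C=C[C@@H]1C[C@@H](OC)CN1C`, and it holds a five-membered ring with one nitrogen and four carbons. Its nitrogen is neutral, and the two formal charges of the ylide are gone.

Next, look at what each reacting atom carries. C6 bears one hydrogen and a vinyl group, and the double bond of that vinyl group stands right next to C6, on the carbon that also holds the double bond to N2. The vinyl group is drawn unchanged in the product. N2 bears a methyl group. C9 is a methylene end with two hydrogens. C4 bears one hydrogen and the methoxy group, with the oxygen attached directly to the reacting carbon. C3 is a methylene end with two hydrogens.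

Now read the new bonds against those groups. C6-C3 joins the carbon with the vinyl group to the bare methylene end of the ether. C9-C4 joins the methylene end of the ylide to the carbon with the methoxy group. In the product ring, C3 therefore stands between the two substituted carbons, C6 and C4, and N2 stands between C6 and C9. Both of those ring carbons are drawn with a defined configuration.

Energies are electronic, at B3LYP-D3(BJ)/def2-SVP in the gas phase, counted from the complex of the two partners; how far a bond has come means the share made of its change in Wiberg bond order between the path's two ends. 6.0 kcal/mol is the barrier, -46.7 kcal/mol the reaction energy. At the saddle point C6-C3 measures 2.38 Å (bond order 0.27) and C9-C4 measures 2.38 Å (bond order 0.30). The 258 steps of its class, computed alike, have a median of 27% for how far the two forming bonds have come at the saddle point, and eight of ten lie between 20% and 30%; here it is 29% on the mean: this step lies at the upper edge of that span, within a point of its end. Cut in two at their median reaction energy, -43.0 kcal/mol, these steps stand so: the more downhill half has its saddle points at a median of 26%, the other half at 27%: within a point of each other: in this class the two halves do not part; this step is of the more downhill half. Beside two other classes computed alike, from the most downhill on, each with its median reaction energy and the median of how far the bonds have come at its saddle points: this step's own class, 258 steps: -43.0 kcal/mol, 27%; 54 steps of the kind a ring closure of an alpha-diazoimine to a 1,2,3-triazole: -22.4 kcal/mol, 20%; 32 steps of the kind a [2+2] cycloreversion of a cyclobutanone to a ketene and an alkene: +22.7 kcal/mol, 52%. Within 7 points of the median of this step's class: there lie eight of ten or more of its steps, and so much a next step of the class has to allow for. For steps of this kind the more reliable ωB97M-V/def2-TZVP puts the reaction energy about 9 kcal/mol lower than B3LYP-D3(BJ)/def2-SVP does, which would make it about -56 kcal/mol for this step. At ωB97M-V/def2-TZVP the median reaction energy for this step's class would be about -52 kcal/mol in place of -43.0 kcal/mol.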